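Look at the reaction as drawn, `C[CH2:8][C@H:3](O)[C:2](N)=O>>C/[CH:8]=[CH:3]\O.N[CH:2]=O`, and ask what sits at the reacting atoms. You find a hydroxyl group and a hydrogen on C3, with an amide group next to it, whose carbon is C2 and which carries an amino group and a carbonyl oxygen. C8 is a methylene carbon, and it bears a methyl group. The steps classed with this one are steps that start from one molecule, taken from two public data sets and computed anew; they share one pattern of bonds with it: a carbon-hydrogen bond forms, a carbon-carbon bond breaks, a carbon-hydrogen bond breaks and a carbon-carbon single bond becomes a double bond. In the steps of one class the same bonds change and the same ones share an atom; the members have at most 10 non-hydrogen atoms.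

What molecule do you start from? It is a hydroxy amide with a four-carbon chain, drawn with a stereocentre at C3. Which bonds change? C8-H8 breaks, and C3-C2 breaks. What becomes of H8? C2-H8 forms, and you now have formamide, `N[CH:2]=O`, where C2 bears the former H8, the amino group and the carbonyl oxygen. What becomes of the other fragment? C3-C8 rises to a double bond, and you now have the enol `C/[CH:8]=[CH:3]\O`, drawn with the methyl group on C8 and the hydroxyl group on C3 cis across that new double bond; each of these two carbons now bears one hydrogen. At the saddle point, the reacting atoms C2, C3, C8 and H8 form a ring of four atoms.

The geometries come from B3LYP-D3(BJ)/def2-SVP; the barriers, electronic energies in the gas phase, count from the minimum at the reactant end of the path. +0.9 kcal/mol: by so much this step's barrier moves from B3LYP-D3(BJ)/def2-SVP, 97.6 kcal/mol, to ωB97M-V/def2-TZVP, 98.5 kcal/mol. The 309 steps of its class computed alike show +2.7 kcal/mol in the median for that change, eight of ten between +0.1 kcal/mol and +5.4 kcal/mol: this step lies inside that span. The barrier at ωB97M-V/def2-TZVP of a next step computed alike is estimated by its barrier at B3LYP-D3(BJ)/def2-SVP with the class's median added, give or take 2.7 kcal/mol: of the steps counted, eight of ten or more bear that out. Left as it stands, this step's 97.6 kcal/mol at B3LYP-D3(BJ)/def2-SVP lies 0.9 kcal/mol from its barrier at ωB97M-V/def2-TZVP; adding the median gives 100.3 kcal/mol and leaves 1.8 kcal/mol: within the allowance; here the barrier at B3LYP-D3(BJ)/def2-SVP taken as it is lies nearer than the sum. This step is itself among the 309 steps counted.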